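The bonds to be made in `C=C[N:8]=[N+:5]=[N-:6].CC(C)[C:3](C)=[CH2:9]>>C=C[N:8]1[N:5]=[N:6][C@@:3](C)(C(C)C)[CH2:9]1` are N8-C9, from the azide nitrogen that bears the vinyl group to the methylene end of the alkene, and N6-C3, from the terminal azide nitrogen to the substituted alkene carbon; no bond breaks as drawn. The azide is vinyl azide, its nitrogen chain running N8, N5, N6, with a formal positive charge on N5 and a formal negative charge on N6. The alkene is a branched hydrocarbon of six carbon atoms: C9 has two hydrogens, and C3 carries a methyl group and an isopropyl group. N8-N5 drops to a single bond, and C9-C3 drops to a single bond as well. The product is a neutral ring of five atoms, N8, N5, N6, C3 and C9, in which the formal charges on N5 and N6 are gone. N8 now has three single bonds, one of them to the vinyl group, C3 is a stereocentre with four different substituents, and C9 is a ring methylene between N8 and C3.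

The numbers of 35 reactions of our own computing, each, as drawn, a 1,3-dipolar cycloaddition of an azide to an alkene, stand together on a card (a summary in numbers, counted over reactions of one class) of this reaction's class; without exception they pair an azide with 1,1-dicyanoethene or a 1,1-disubstituted alkene; where a reaction has more than one path, the card counts the one that bonds the substituted carbon of the alkene to the terminal nitrogen of the azide. Measured from the separated molecules, every barrier here is an electronic energy at ωB97M-V/def2-TZVP//B3LYP-D3(BJ)/def2-SVP in the gas phase. The card's barriers: median 17.1 kcal/mol; eight in ten from 15.1 kcal/mol to 22.0 kcal/mol. With each member left out in turn, the median of the others misses its barrier by 2.6 kcal/mol on the mean and comes within two kcal/mol for 51% of them. The estimate for this reaction is 16.9 kcal/mol: the median of the members beside it. This reaction's calculated barrier is 21.1 kcal/mol. This barrier lies inside the span in which eight of ten of the card's barriers lie. The estimate came out 4.2 kcal/mol too low, a miss larger than the card's mean error of 2.6 kcal/mol. At the saddle point, N8-C9: between 1.92 Å and 2.16 Å in eight of ten of the card's reactions, 2.04 Å by the card's estimate, 2.17 Å in the calculation; N6-C3: between 2.17 Å and 2.38 Å in eight of ten of the card's reactions, 2.27 Å by the card's estimate, 2.15 Å in the calculation. To within 0.03 Å the calculation has the two forming bonds equally long, whereas the estimate makes N6-C3 the longer.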